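Let us write the step on the board and look at what sits on each reacting atom: `O=C[C:8]#[N+:7][S-:6].C=CC(=O)[CH:9]=[CH2:1]>>C=CC(=O)[C@@H:9]1[S:6][N:7]=[C:8](C=O)[CH2:1]1`. C8 carries a formyl group and is triple-bonded to N7, and N7 carries S6. C9 is bonded to the ketone carbon, and C1 is the unsubstituted methylene end of the same alkene. The ketone carbon also bears a second vinyl group, which stays as drawn. Partner A is `O=C[C:8]#[N+:7][S-:6]`, which bears S6, N7 and C8, and partner B is `C=CC(=O)[CH:9]=[CH2:1]`, which bears C1 and C9.

The step drawn here, read from left to right, is a 1,3-dipolar cycloaddition of a nitrile sulfide to an alkene.

Two bonds form, C8-C1 and S6-C9. C1-C9 drops to a single bond, and C8-N7 is drawn triple on the left and double on the right. The product holds a five-membered ring.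

Before any number, we take up a blind forecast made from these structures. The forecaster reasoned that C1 would be the electron-poor end of the alkene. It reasoned that the carbon end of the dipole would pair with C1, and it expected that contact to develop first. C8-C1 should then stand ahead of S6-C9 at the transition state. The forecaster argued that sulfur would form long bonds, and it expected the S6-C9 contact to sit at the greater distance. The forecaster thought the dipole would be reactive and the alkene activated. It judged that the formyl group would partly offset this, and it expected the bending of the linear dipole to cost something.

Now we go to the saddle point. The optimised structure carries a single imaginary frequency of 264i cm-1, and its two forming bonds show lengths of 2.27 Å for C8-C1 and 3.02 Å for S6-C9 at the transition state. The forecast of 2.20 Å for C8-C1 is 0.07 Å shorter than the calculated value and counts as a hit. Now the sulfur end. The forecast of 2.60 Å for S6-C9 is 0.42 Å shorter than the calculated value. In the finished ring we have C8-C1 measuring 1.51 Å at the product end of the path and S6-C9 measuring 1.88 Å.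

Next we turn from lengths to bonding. By bond order is meant the Wiberg bond order in the IAO basis, by charge the IAO charge, at B3LYP-D3(BJ)/def2-SVP. How far has each forming bond come? C8-C1 has covered 22% of the way to its product bond order at the transition state, and S6-C9 has covered 14% of the way to its product bond order. The multiple bonds of the partners show a bond order of 2.13 for C8-N7 and a bond order of 1.69 for C1-C9. The two forming bonds have made 18% of their change in bond order on average, and the saddle point is early.

What about the sequence of events? The path has a single stage, and along the path C8-C1 changes before S6-C9. In the motion across the saddle, C8-C1 makes up 86% of the stretching of the two forming bonds in the imaginary mode. The blind forecast that C8-C1 would be further along than S6-C9 at the transition state has the numbers leaning in its favour: they put C8-C1 ahead, though not by enough on every measure for a firm call.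

Which pair of frontier orbitals lies closer in energy? The gap from the HOMO of partner B to the LUMO of partner A at B3LYP-D3(BJ)/def2-SVP, 3.9 eV, is smaller than the gap from the HOMO of partner A to the LUMO of partner B at B3LYP-D3(BJ)/def2-SVP, 4.5 eV.

How high is the climb? Barriers are counted from the separated molecules; unless something else is named they are given in electronic energy with zero-point energy, in the gas phase, at ωB97M-V/def2-TZVP//B3LYP-D3(BJ)/def2-SVP. For this step the calculation finds a barrier in electronic energy with zero-point energy above the separated molecules at ωB97M-V/def2-TZVP//B3LYP-D3(BJ)/def2-SVP in the gas phase that comes to 1.4 kcal/mol. Alongside it stands a barrier in electronic energy with zero-point energy above the complex of the two partners at ωB97M-V/def2-TZVP//B3LYP-D3(BJ)/def2-SVP in the gas phase that comes to 9.0 kcal/mol. The blind forecast of 12.0 kcal/mol for the barrier in electronic energy with zero-point energy above the separated molecules at ωB97M-V/def2-TZVP//B3LYP-D3(BJ)/def2-SVP in the gas phase lies 10.6 kcal/mol over the calculated value.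

And where does the step end? We arrive at a reaction energy in electronic energy with zero-point energy between the separate, relaxed molecules of the two sides at ωB97M-V/def2-TZVP//B3LYP-D3(BJ)/def2-SVP in the gas phase that comes to -56.4 kcal/mol.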